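Begin with me at the reactant end of the path, where every bond stands as drawn: `CC/[CH:5]=[N+:9](/C)[O-:3].CN(C)C(=O)[C:1]#[CH:2]>>CC[C@@H:5]1[N:9](C)[O:3][CH:2]=[C:1]1C(=O)N(C)C`. As drawn, from left to right, this step is a 1,3-dipolar cycloaddition of a nitrone to an alkyne.

You are reading the drawing here, and nothing more. Take the nitrone. C5 carries an ethyl group and one hydrogen, and it is doubly bonded to N9. N9 carries a methyl group and the formal positive charge, and O3, singly bonded to N9, carries the formal negative charge. Now take the alkyne. C1 and C2 are joined by a triple bond; C1 carries the dimethylamide group through its carbonyl carbon, and C2 carries one hydrogen.

The right-hand side tells you what must change. Two bonds form, C5-C1 and O3-C2. C5-N9 drops to a single bond. C1-C2 is drawn as a double bond on the right. Walk round the new ring and you meet C5, N9, O3, C2 and C1, so the product holds a ring of five atoms, with the ethyl group on C5 and the dimethylamide group on C1.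

To follow these atoms along the path you need a convention for the numbers: what follows is electronic energy at B3LYP-D3(BJ)/def2-SVP in the gas phase, with each barrier counted from the complex of the two partners, wherever nothing else is named. For the bonds, bond orders are Wiberg bond orders in the IAO basis.

Put your finger on C5 and C1, then on O3 and C2. In the calculation, the point at 3% of the stretch of the path in which the bonds change has an electronic energy at B3LYP-D3(BJ)/def2-SVP in the gas phase of 6.7 kcal/mol above the complex of the two partners, with 2.70 Å for C5-C1 (bond order 0.05), 2.39 Å for O3-C2 (0.10).

Where on the path does the transition state lie? The transition state lies at 40% of the stretch of the path in which the bonds change.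

How high is the climb to that saddle point? The calculation gives a 14.5 kcal/mol barrier at B3LYP-D3(BJ)/def2-SVP in the gas phase, in electronic energy, above the complex of the two partners. Beside that stands a 16.5 kcal/mol barrier at ωB97M-V/def2-TZVP//B3LYP-D3(BJ)/def2-SVP in the gas phase, in electronic energy, above the complex of the two partners.

How far have the forming bonds come at the saddle point? At the transition state the two forming bonds stand, on average, at 31% of their change in bond order; under 40% counts as early and over 60% as late, so it is early; the per cent of the stretch measures something else, the place on the way.

Do C5-C1 and O3-C2 change together or one after the other? Along the path O3-C2 and C5-C1 change together.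

Go back to C5-C1 and O3-C2 now. On the computed path, the point at 74% of the stretch of the path in which the bonds change has an electronic energy at B3LYP-D3(BJ)/def2-SVP in the gas phase of 8.1 kcal/mol below the complex of the two partners, with 1.83 Å for C5-C1 (bond order 0.76), 1.61 Å for O3-C2 (0.85).

The path goes on beyond the point at 74% of that stretch: the energy there is still 34.1 kcal/mol above the minimum at the product end of the path. The calculation assigns the step a -42.2 kcal/mol reaction energy at B3LYP-D3(BJ)/def2-SVP in the gas phase, in electronic energy, between the minima at the two ends of the path.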